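The two reactions as drawn: `COC(=O)[C:10]1=[C:2](c2ccccc2F)[N:8](C)[C:6](=[O:9])[C:4]1=[O:7]>>COC(=O)[C:10](/[C:2](c1ccccc1F)=[N:8]/C)=[C:4]=[O:7].[C-:6]#[O+:9]` and `COC(=O)[C:10]1=[C:2](OC)[N:8](C)[C:6](=[O:9])[C:4]1=[O:7]>>COC(=O)[C:10](/[C:2](OC)=[N:8]/C)=[C:4]=[O:7].[C-:6]#[O+:9]`.

The pair shown is made of two reactions of a single class: from left to right as drawn, a loss of carbon monoxide from a pyrrole-2,3-dione to an imidoylketene each time.

Single change between the two: the group on C2. The 2-fluorophenyl member has a 2-fluorophenyl ring bonded to C2 through a ring carbon, and the methoxy member has a methoxy group bonded to C2 through its oxygen.

Left-hand side, each reaction: one molecule with a five-membered ring. The ring atoms are N8, C2, C10, C4 and C6, with C2 and C10 doubly bonded, O7 a carbonyl oxygen on C4 and O9 a carbonyl oxygen on C6. Right-hand side: two molecules, the open-chain imidoylketene and carbon monoxide. The ketene holds N8, C2, C10, C4 and O7; carbon monoxide is C6 and O9.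

Bonds, the same for both members. N8-C6 and C6-C4 break. N8-C2 rises to a double bond. C4-C10 rises to a double bond. C10-C2 drops to a single bond. C6-O9 rises to a triple bond. No pair of atoms unbonded on the left-hand side is bonded on the right-hand side.

Where the changed group sits: on the left-hand side on C2, a ring atom whose bonds change. N8-C2 and C10-C2 both end there. On the right-hand side it sits on the same atom, now the imine carbon. The two broken bonds are further off: N8-C6 starts at N8, next to C2, and C6-C4 has neither atom on C2.

Right-hand side less left-hand side, taken between the separate, relaxed molecules of the two sides: that is either member's reaction energy; what is compared throughout is the electronic reaction energy at B3LYP-D3(BJ)/def2-SVP; a difference of 1.0 kcal/mol or less is too close to call; above that, the lower reaction energy is the more negative or less positive one; the structures of reactants and products were optimised once, in the gas phase, and both media use them.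

In the gas phase the reaction energy of the 2-fluorophenyl member is 39.1 kcal/mol and that of the methoxy member 41.4 kcal/mol: a difference of 2.3 kcal/mol, and the 2-fluorophenyl member lies lower.

Taken in a conductor-like polarizable continuum model of acetonitrile, the reaction energy is 44.9 kcal/mol in the 2-fluorophenyl member's case and 46.5 kcal/mol in the methoxy member's: the 2-fluorophenyl member is lower in reaction energy by 1.6 kcal/mol.

The methoxy member's reaction energy less the 2-fluorophenyl member's equals the energy of an exchange on paper, in which the methoxy member's reaction runs forwards and the 2-fluorophenyl member's backwards.

The step from the gas phase to the conductor-like model of acetonitrile changes the reaction energy of the 2-fluorophenyl member by +5.8 kcal/mol and that of the methoxy member by +5.1 kcal/mol; with its sign, the difference is +2.3 kcal/mol before and +1.6 kcal/mol after the change, 0.7 kcal/mol apart.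

For 202 pairs from 139 reactions of the class, signs aside, the median is 4.5 kcal/mol for a reaction energy's shift and 0.7 kcal/mol for a difference's change, and 1.6 kcal/mol bounds the change in eight pairs out of ten; a lower member can be named in the gas phase in 150 pairs: in the conductor-like model of acetonitrile the same member is lower in 135, the other in none, and the call is too close in 15; this pair is part of that count.

For one more pair from the class, estimate the difference in the conductor-like model of acetonitrile by the one in the gas phase; eight times out of ten the two lie within 1.6 kcal/mol; of the 150 ranked pairs the ranking survives in 135; single reaction energies are shifted at least twice as much, 4.5 kcal/mol against 0.7 kcal/mol in the median; agreement between the two settings is counted; the accuracy of the continuum model is a separate matter.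

Carried over unchanged, this pair's difference would be off by 0.7 kcal/mol, within the 1.6 kcal/mol allowed; and the 2-fluorophenyl member keeps the lower reaction energy from the gas phase to the conductor-like model of acetonitrile.

How often such an estimate holds was counted on some computed cases of the class; for further cases it may hold less often.

The gas-phase reaction energies are better taken from ωB97M-V/def2-TZVP, which on the same geometries gives +28.4 kcal/mol for the 2-fluorophenyl member and +30.4 kcal/mol for the methoxy member.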